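Which bonds, named by their atom labels, have to be made and broken in `C[N+:9](=[CH2:1])[N-:2]C(=O)C(F)(F)F.Cl[C:4]#[CH:3]>>C[N:9]1[CH2:1][CH:3]=[C:4](Cl)[N:2]1C(=O)C(F)(F)F`? The step drawn here, read from left to right, is a 1,3-dipolar cycloaddition of an azomethine imine to an alkyne. Two bonds form, C1-C3 and N2-C4, and none breaks.

What does each molecule bring to those bonds? The azomethine imine `C[N+:9](=[CH2:1])[N-:2]C(=O)C(F)(F)F` has a chain of three atoms: the methylene carbon C1, N9 and N2. N9 carries a methyl group and a formal positive charge and is double-bonded to C1. N2 carries a formal negative charge and the trifluoroacetyl group. The alkyne `Cl[C:4]#[CH:3]` has a triple bond between C3, which bears hydrogen, and C4, which bears chlorine.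

Which end meets which? The methylene carbon C1 joins the hydrogen-bearing C3, and the acylated N2 joins the chlorine-bearing C4.

What is new in the product? `C[N:9]1[CH2:1][CH:3]=[C:4](Cl)[N:2]1C(=O)C(F)(F)F` has a five-membered ring of two adjacent nitrogens and three carbons. C1-N9 drops to a single bond, C3-C4 is now a double bond, and the formal charges on N9 and N2 are gone.

The geometries come from B3LYP-D3(BJ)/def2-SVP; the barriers, electronic energies in the gas phase, count from the separated molecules. This step's barrier is 13.6 kcal/mol at M06-2X/def2-TZVP and 12.7 kcal/mol at ωB97M-V/def2-TZVP: it moves by -0.9 kcal/mol. That move has a median of -1.1 kcal/mol in its class (392 steps computed alike) and runs from -1.6 kcal/mol to -0.5 kcal/mol in eight of ten: this step lies inside that span. For a next step of this class computed alike, add the class's median to its barrier at M06-2X/def2-TZVP and allow 0.6 kcal/mol either way for the barrier at ωB97M-V/def2-TZVP: in eight of ten cases or more a counted step stayed within the allowance. Taken as it is, this step's barrier at M06-2X/def2-TZVP misses the one at ωB97M-V/def2-TZVP by 0.9 kcal/mol; the sum comes to 12.5 kcal/mol with the median, 0.2 kcal/mol away: within the allowance. The 392 steps counted include this step.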